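`C[N:1]=[N+:2]=[N-:3].Fc1cc(F)cc(C[C:8]#[CH:7])c1`

Five atoms make up the ring at the saddle point of this step: N1, N2, N3, C7 and C8. The reaction as drawn is `C[N:1]=[N+:2]=[N-:3].Fc1cc(F)cc(C[C:8]#[CH:7])c1>>C[n:1]1[n:2][n:3][cH:7][c:8]1Cc1cc(F)cc(F)c1`. The step drawn here, read from left to right, is a 1,3-dipolar cycloaddition of an azide to an alkyne.

I read this the way I read any scheme, starting with what sits where. The methyl group is on N1, and the chain N1, N2, N3 carries a formal plus charge on N2 and a formal minus charge on N3. The alkyne has its hydrogen on C7, while C8 carries the methylene group that links it to the difluorophenyl ring. Two new bonds are needed: N1-C8 forms, and N3-C7 forms, so a ring closes. The product has a five-membered ring of three nitrogens and two carbons, with the methyl group and the methylene group on neighbouring ring atoms. N1-N2 and N2-N3 are drawn double in the azide and stand in that ring in the product. So does C8-C7, drawn triple in the alkyne.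

That is as far as the drawing goes. How high is the barrier on the way to that ring, and how much energy comes out by the end? And when a paper quotes such a barrier, how much of the figure depends on the level chosen?

The saddle point and the minima on both sides were optimised at B3LYP-D3(BJ)/def2-SVP, and every other level here is a single point on that set of geometries. Unless something else is named, an energy here is an electronic energy at B3LYP-D3(BJ)/def2-SVP in the gas phase and a barrier is counted from the separated molecules. The calculation gives a barrier of 12.1 kcal/mol above the separated molecules, in electronic energy at B3LYP-D3(BJ)/def2-SVP in the gas phase. For the whole step there is a -76.4 kcal/mol reaction energy between the separate, relaxed molecules of the two sides, in electronic energy at B3LYP-D3(BJ)/def2-SVP in the gas phase.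

Now the single points, one functional after another, beginning with the name that looks most like the geometry's own. What stands there for the barrier and for the reaction energy? On those geometries the calculation first brings a barrier of 18.6 kcal/mol above the separated molecules, in electronic energy at B3LYP/6-31G(d)//B3LYP-D3(BJ)/def2-SVP in the gas phase. Beside it stands a -71.0 kcal/mol reaction energy between the separate, relaxed molecules of the two sides, in electronic energy at B3LYP/6-31G(d)//B3LYP-D3(BJ)/def2-SVP in the gas phase. Going from B3LYP-D3(BJ)/def2-SVP to B3LYP/6-31G(d)//B3LYP-D3(BJ)/def2-SVP, in electronic energy in the gas phase, raises the barrier, counted from the separated molecules, by 6.5 kcal/mol.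

Next comes a level with another functional and another basis set. It has a barrier of 17.6 kcal/mol above the separated molecules, in electronic energy at M06-2X/6-311+G(d,p)//B3LYP-D3(BJ)/def2-SVP in the gas phase, and for the whole step a -76.2 kcal/mol reaction energy between the separate, relaxed molecules of the two sides, in electronic energy at M06-2X/6-311+G(d,p)//B3LYP-D3(BJ)/def2-SVP in the gas phase. Going from B3LYP-D3(BJ)/def2-SVP to M06-2X/6-311+G(d,p)//B3LYP-D3(BJ)/def2-SVP, in electronic energy in the gas phase, raises the barrier, counted from the separated molecules, by 5.5 kcal/mol.

The last level shares its basis set with the level of the geometries and changes the functional. What does a chemist read there? On the same geometries the calculation brings a barrier of 15.8 kcal/mol above the separated molecules, in electronic energy at ωB97X-D/def2-SVP//B3LYP-D3(BJ)/def2-SVP in the gas phase. For the whole step it has a -83.6 kcal/mol reaction energy between the separate, relaxed molecules of the two sides, in electronic energy at ωB97X-D/def2-SVP//B3LYP-D3(BJ)/def2-SVP in the gas phase. Going from B3LYP-D3(BJ)/def2-SVP to ωB97X-D/def2-SVP//B3LYP-D3(BJ)/def2-SVP, in electronic energy in the gas phase, raises the barrier, counted from the separated molecules, by 3.7 kcal/mol.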